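The bonds to be made and broken are read from the labelled reaction `C[C:1](C)=[S+:5][O-:9].CO/[CH:7]=[CH:8]/C=O>>CO[C@H:7]1[O:9][S:5][C:1](C)(C)[C@@H:8]1C=O`. The step drawn here, read from left to right, is a 1,3-dipolar cycloaddition of a sulfine (a thiocarbonyl oxide) to an alkene. Two bonds form, C1-C8 and O9-C7, and none is drawn as breaking outright. C1-S5 drops to a single bond; C8-C7 likewise drops to a single bond. The sulfine is built on C1, a carbon that carries two methyl groups and a double bond to S5. S5 bears a formal positive charge and is joined to O9, which bears a formal negative charge. The three atoms C1, S5 and O9 form the chain that meets the alkene. The ends of that chain, C1 and O9, take up the new bonds, while S5 makes no new bond. In the alkene, C7 and C8 share the double bond, and each holds one hydrogen. C7 bears a methoxy group through its oxygen and C8 bears an aldehyde group; as drawn, these two groups stand on opposite sides of the double bond. Neither group holds a bond that changes. The labels pair the ends: C1 goes to C8, the carbon with the aldehyde group, and O9 goes to C7, the carbon with the methoxy group. At the saddle point the reacting atoms form a ring of five atoms, in an endo arrangement, with the aldehyde's carbonyl group s-trans to the C7-C8 double bond. The product holds a new five-membered ring of C1, S5, O9, C7 and C8, and both formal charges are gone. C7 now bears O9 beside its methoxy group, C8 bears C1 beside its aldehyde group, and both are drawn as stereocentres. Barriers from the separated molecules, in electronic energy, in the gas phase, on geometries optimised at B3LYP-D3(BJ)/def2-SVP. Between B3LYP-D3(BJ)/def2-SVP and ωB97M-V/def2-TZVP this step's barrier moves by +10.6 kcal/mol: from 7.2 kcal/mol to 17.8 kcal/mol. Among the 423 steps of its class computed alike the median move is +11.7 kcal/mol; between +10.7 kcal/mol and +12.6 kcal/mol lie eight of ten: this step lies under the lower end of that span. In eight of ten or more of these steps the class's median, added to the barrier at B3LYP-D3(BJ)/def2-SVP, gave the barrier at ωB97M-V/def2-TZVP to within 1.0 kcal/mol: on a next step of the class computed alike allow for that much. Held against this step: the sum, 18.9 kcal/mol, lies 1.1 kcal/mol from the barrier at ωB97M-V/def2-TZVP, 17.8 kcal/mol: outside the allowance.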